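Start with what sits around the reacting atoms in `Fc1cccc([C@H:6]([O:7][CH:8]=[CH2:4])[CH:5]=[CH2:9])c1`. C6 is the busy carbon: it carries the fluorophenyl ring, the ether oxygen O7 and the vinyl group C5, C9. On the other side of O7 hangs a second vinyl group, C8 and C4. The fluorine stands meta to C6 on the ring. To reach `Fc1cccc(/[CH:6]=[CH:5]/[CH2:9][CH2:4][CH:8]=[O:7])c1`, C4-C9 forms and O7-C6 breaks. C8-O7 rises to a double bond and gives the aldehyde. C6-C5 rises to a double bond next to the ring. C4-C8 drops to a single bond, and C5-C9 drops to a single bond. The reacting atoms form a ring of six atoms at the transition state, in a chair shape.

From the structures alone, the forecaster reasoned that the ring on C6 should ease the climb compared with an unsubstituted allyl vinyl ether. It argued that the breaking bond is benzylic and that the ring would steady a partial positive charge on C6. The emerging double bond beside the ring was expected to help as well. The forecaster thought the meta fluorine would pull slightly the other way. For the reaction energy, the forecaster expected a strong release from the new carbonyl group and from the alkene joined to the ring, and it thought the lost enol ether conjugation would take some of that back.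

One convention before any number: energies are given in electronic energy at ωB97M-V/def2-TZVP//B3LYP-D3(BJ)/def2-SVP in the gas phase, unless something else is named, and a barrier is counted from the reactant at its lowest located minimum. For the saddle point the calculation gives a 30.8 kcal/mol barrier in electronic energy above the reactant at its lowest located minimum at ωB97M-V/def2-TZVP//B3LYP-D3(BJ)/def2-SVP in the gas phase. On the height of the climb, the blind forecast of 23.0 kcal/mol for the barrier in electronic energy above the reactant at its lowest located minimum at ωB97M-V/def2-TZVP//B3LYP-D3(BJ)/def2-SVP in the gas phase lies 7.8 kcal/mol under the calculated value. The blind forecast of -20.0 kcal/mol for the reaction energy in electronic energy between the separate, relaxed molecules of the two sides at ωB97M-V/def2-TZVP//B3LYP-D3(BJ)/def2-SVP in the gas phase lies 0.4 kcal/mol under the calculated value and counts as a hit.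

The same saddle point can be quoted in other kinds of energy. With vibrations included, going from electronic energy to electronic energy with zero-point energy at B3LYP-D3(BJ)/def2-SVP in the gas phase lowers the barrier, counted from the reactant at its lowest located minimum, by 1.4 kcal/mol. Going from electronic energy to enthalpy at B3LYP-D3(BJ)/def2-SVP in the gas phase lowers the barrier, counted from the reactant at its lowest located minimum, by 1.7 kcal/mol. With entropy brought in, going from electronic energy to free energy (harmonic, 1 atm) at B3LYP-D3(BJ)/def2-SVP in the gas phase moves the barrier, counted from the reactant at its lowest located minimum, by 0.9 kcal/mol, which counts as about the same. The treatment of low modes after Grimme places each vibration's entropy between that of a harmonic oscillator and that of a free rotor, closer to the rotor the softer the vibration, while zero-point energy and enthalpy stay harmonic. With that treatment the computed result is a 29.8 kcal/mol barrier in free energy (low modes after Grimme, 1 M) above the reactant at its lowest located minimum at ωB97M-V/def2-TZVP//B3LYP-D3(BJ)/def2-SVP in the gas phase.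

The starting point of the count can be moved too. Following the path back from the saddle point leads to a 29.0 kcal/mol barrier in electronic energy above the minimum at the reactant end of the path at ωB97M-V/def2-TZVP//B3LYP-D3(BJ)/def2-SVP in the gas phase.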